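When an azide meets an alkene that carries a different chain on each carbon, which nitrogen ends up on which carbon?

The case in hand, drawn as path 2, is `COC[N:5]=[N+:6]=[N-:1].CCC/[CH:7]=[CH:8]/C>>CCC[C@@H:7]1[N:5](COC)[N:6]=[N:1][C@H:8]1C`. Take the two molecules on the left in turn. The azide `COC[N:5]=[N+:6]=[N-:1]` has a methoxymethyl group on N5, then N6 in the middle, then N1, a terminal nitrogen with no group on it. The alkene `CCC/[CH:7]=[CH:8]/C` has a propyl chain on C7 and a methyl group on C8, and each of these carbons also carries one hydrogen. So the two ends of the azide can be told apart, and so can the two ends of the alkene. That is all it takes to make a fork.

Both ends of the azide have to find a carbon, so two new bonds form and a ring of five atoms closes. There are two ways to pair the atoms. On path 2, N5 bonds to C7 and N1 bonds to C8. In the product `CCC[C@H:7]1[C@H:8](C)[N:1]=[N:6][N:5]1COC`, the ring nitrogen with the methoxymethyl group is bonded to the carbon with the propyl chain. On path 1 the pairing is swapped: N5-C8 and N1-C7 form. In the product `CCC[C@@H:7]1[N:1]=[N:6][N:5](COC)[C@H:8]1C`, the ring nitrogen with the methoxymethyl group is bonded to the carbon with the methyl group. On either path, C7-C8 drops to a single bond and N5-N6 drops to a single bond.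

Throughout, bond orders are Wiberg bond orders in the IAO basis and charges are IAO charges, at B3LYP-D3(BJ)/def2-SVP. That leaves four plain questions. How far have the new bonds come at each transition state? How high is each barrier? Do the charges on the reacting atoms tell the two paths apart? And does the choice of pairing change the energy of the product?

Path 2 comes first. The reacting atoms form a ring of five atoms at its transition state, with N5 heading for C7 and N1 heading for C8. How far has each new bond come there? N5-C7 stands at 32% of its change in bond order at the transition state of path 2, and N1-C8 stands at 36% of its change in bond order.

Path 1 also has a ring of five atoms at its transition state, now built from the other pairing. The same question goes to its two new bonds, N5-C8 and N1-C7. N5-C8 stands at 31% of its change in bond order at the transition state of path 1, and N1-C7 stands at 36% of its change in bond order. As for where each transition state falls between the two molecules and the ring, the transition state is early in both paths.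

Now for the height of the climb. The level is ωB97M-V/def2-TZVP//B3LYP-D3(BJ)/def2-SVP in the gas phase, the energies are given in electronic energy and a barrier is counted from the separated molecules, unless something else is named. Both paths set out from the same two molecules, and that makes a direct comparison possible. In the calculation, the barrier in electronic energy above the separated molecules at ωB97M-V/def2-TZVP//B3LYP-D3(BJ)/def2-SVP in the gas phase on path 2, 20.4 kcal/mol, and that on path 1, 20.3 kcal/mol, are about the same. Put as a gap, the barrier in electronic energy above the separated molecules at ωB97M-V/def2-TZVP//B3LYP-D3(BJ)/def2-SVP in the gas phase of path 1 and that of path 2 lie 0.1 kcal/mol apart, which counts as about the same. On the choice of pairing, path 1 and path 2 lie too close to name a winner.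

Next come the charges at the transition state. The two paths are about the same in the charge on N5 and the charge on N1, all at the transition state. The alkene carbons need a closer reading, as they swap partners between the paths. The carbon taking N5 is C7 on path 2 and C8 on path 1. Path 2 has a charge of -0.08 e on C7 at the transition state of path 2 and a charge of -0.13 e on C8. Path 1 has a charge of -0.08 e on C8 at the transition state of path 1 and a charge of -0.14 e on C7.

Then the products, which carry the same ring and the same groups and part ways only in which nitrogen is bonded to which carbon. As computed, the reaction energy in electronic energy between the separate, relaxed molecules of the two sides at ωB97M-V/def2-TZVP//B3LYP-D3(BJ)/def2-SVP in the gas phase on path 2, -34.4 kcal/mol, and that on path 1, -34.6 kcal/mol, are about the same.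

One last look belongs to the method that gave the structures, as it yields barriers of its own. On that count, the barrier in electronic energy above the separated molecules at B3LYP-D3(BJ)/def2-SVP in the gas phase on path 2, 14.2 kcal/mol, and that on path 1, 14.1 kcal/mol, are about the same.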